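In `C[N@H+:9](CC#N)[BH3-:5]`, N9 carries a methyl group, a cyanomethyl group, H9 and B5, while B5 carries H5 and two further hydrogens. Its partner `C[CH:3]=[O:6]` has a methyl group on C3, the carbon double-bonded to O6. The other member takes `CC(C)[CH:3]=[O:6]` as its partner, with an isopropyl group on C3 and everything else as it was.

What happens to these atoms? The reaction as drawn is `C[N@H+:9](CC#N)[BH3-:5].C[CH:3]=[O:6]>>C[N:9](CC#N)[BH2:5].C[CH2:3][OH:6]`. H5 passes from B5 to C3, and H9 passes from N9 to O6. H5-C3 and H9-O6 form, B5-H5 and H9-N9 break, and C3-O6 drops to a single bond. The changed group therefore sits on an atom that gains a bond.

What should that group do? The forecaster reasoned that an alkyl group on C3 would push electron density toward the carbonyl and make that carbon less electrophilic. It expected a branched isopropyl group to do this somewhat more strongly than a methyl group. It reasoned that a less electrophilic carbon would mean a higher transition state. The forecaster reasoned as well that an isopropyl group would stand in the way of the borane end of the cyclic arrangement more than a methyl group would. The forecaster concluded that the methyl member would have the lower barrier, and it guessed a definite size for the gap.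

The setting, unless another is named: electronic energy, ωB97M-V/def2-TZVP//B3LYP-D3(BJ)/def2-SVP, the gas phase, with a barrier measured from the separated molecules. As to the direction of the gap, the blind forecast that the methyl member would have the lower barrier does not hold: the barrier in electronic energy above the separated molecules at ωB97M-V/def2-TZVP//B3LYP-D3(BJ)/def2-SVP in the gas phase for the isopropyl member, 6.0 kcal/mol, is lower than that for the methyl member, 7.9 kcal/mol. The blind forecast of 1.5 kcal/mol for the gap by which the methyl member would lie below the other, both barriers taken in electronic energy above the separated molecules at ωB97M-V/def2-TZVP//B3LYP-D3(BJ)/def2-SVP in the gas phase, came out 3.4 kcal/mol too large. In the calculation, the barrier in electronic energy above the separated molecules at ωB97M-V/def2-TZVP//B3LYP-D3(BJ)/def2-SVP in the gas phase of the isopropyl member lies 1.9 kcal/mol below that of the methyl member.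

Now the transition states. By bond order is meant the Wiberg bond order in the IAO basis, at B3LYP-D3(BJ)/def2-SVP. How far has each bond come? The group stands on C3, and H5 arrives there from B5. The pair to ask about next is B5-H5 with H5-C3. At the transition state of the methyl member, B5-H5 and H5-C3 are about equally far along, and at the transition state of the isopropyl member, B5-H5 and H5-C3 are about equally far along. H9 passes from N9 to O6 in the same step. For that pair, at the transition state of the methyl member, H9-O6 and H9-N9 are about equally far along, and at the transition state of the isopropyl member, H9-O6 and H9-N9 are about equally far along. Along the path, the transition state is early in both members. Bond by bond, the two members are about the same in the mean share of their change in bond order that the four forming and breaking bonds have made, the share of its change in bond order that H9-O6 has made, the share of its change in bond order that H5-C3 has made, the share of its change in bond order that H9-N9 has made, the share of its change in bond order that B5-H5 has made and the synchronicity, all at the transition state.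

Where does the step end? The boron product `BN(C)CC#N` leaves both members, beside `CCO` in the methyl member and `CC(C)CO` in the isopropyl member. For these two ends of the path, the reaction energy in electronic energy between the separate, relaxed molecules of the two sides at ωB97M-V/def2-TZVP//B3LYP-D3(BJ)/def2-SVP in the gas phase for the methyl member, -20.7 kcal/mol, and that for the isopropyl member, -21.0 kcal/mol, are about the same.

One more pair of barriers remains. The barrier in electronic energy above the separated molecules at B3LYP-D3(BJ)/def2-SVP in the gas phase for the methyl member, 1.0 kcal/mol, is higher than that for the isopropyl member, -0.8 kcal/mol.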